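`CC(=O)[C:4]1=[N:3][C@H:2](C)[CH2:1]1`

The bonds at stake are C1-C2, C1-C4, N3-C2 and C4-N3, and we put them on the board in the step as drawn: `CC(=O)[C:4]1=[N:3][C@H:2](C)[CH2:1]1>>CC(=O)[C:4](/[N:3]=[CH:2]\C)=[CH2:1]`. C1-C2 breaks, and the ring opens. C1-C4 rises to a double bond. N3-C2 rises to a double bond. C4-N3 drops to a single bond. The methyl group on C2 and the acetyl group on C4 come along as they are, and none of their bonds stands among our four.

As drawn, from left to right, this step is a four-electron ring opening of a 1-azetine.

How high is the saddle point between these two structures? And when a colleague asks us for the barrier, which of the several correct numbers do we write down? We settle on a convention: barriers are counted from the reactant at its lowest located minimum; unless something else is named they are given in electronic energy, in the gas phase, at ωB97M-V/def2-TZVP//B3LYP-D3(BJ)/def2-SVP. Our starting entry is a barrier of 41.2 kcal/mol in electronic energy above the reactant at its lowest located minimum at ωB97M-V/def2-TZVP//B3LYP-D3(BJ)/def2-SVP in the gas phase.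

Now we walk through the kinds of energy, one entry at a time. The next line on the board is a barrier of 39.5 kcal/mol in electronic energy with zero-point energy above the reactant at its lowest located minimum at ωB97M-V/def2-TZVP//B3LYP-D3(BJ)/def2-SVP in the gas phase. Below it we write a barrier of 39.3 kcal/mol in enthalpy above the reactant at its lowest located minimum at ωB97M-V/def2-TZVP//B3LYP-D3(BJ)/def2-SVP in the gas phase.

The free energy of activation is the free-energy difference between the saddle point and the reactant, the quantity that enters the rate constant of the step. The calculation gives a barrier of 40.1 kcal/mol in free energy (harmonic, 1 atm) above the reactant at its lowest located minimum at ωB97M-V/def2-TZVP//B3LYP-D3(BJ)/def2-SVP in the gas phase. As a shift, going from electronic energy to free energy (harmonic, 1 atm) at B3LYP-D3(BJ)/def2-SVP in the gas phase lowers the barrier, counted from the reactant at its lowest located minimum, by 1.1 kcal/mol. What about the treatment of the low modes? Here we have a barrier of 39.8 kcal/mol in free energy (low modes after Grimme, 1 atm) above the reactant at its lowest located minimum at ωB97M-V/def2-TZVP//B3LYP-D3(BJ)/def2-SVP in the gas phase.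

And the standard state? Our board now carries a barrier of 40.1 kcal/mol in free energy (harmonic, 1 M) above the reactant at its lowest located minimum at ωB97M-V/def2-TZVP//B3LYP-D3(BJ)/def2-SVP in the gas phase. Beside it stands a barrier of 39.8 kcal/mol in free energy (low modes after Grimme, 1 M) above the reactant at its lowest located minimum at ωB97M-V/def2-TZVP//B3LYP-D3(BJ)/def2-SVP in the gas phase.

From where do we count? So far every entry starts at the reactant at its lowest located minimum. The minimum at the reactant end of the path is a starting point of its own. From there, the step has a barrier of 41.2 kcal/mol in electronic energy above the minimum at the reactant end of the path at ωB97M-V/def2-TZVP//B3LYP-D3(BJ)/def2-SVP in the gas phase.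

Where does the step lead?

The step shows a reaction energy in electronic energy between the minima at the two ends of the path at B3LYP-D3(BJ)/def2-SVP in the gas phase that comes to -6.3 kcal/mol.

It also shows a reaction energy in electronic energy between the minima at the two ends of the path at ωB97M-V/def2-TZVP//B3LYP-D3(BJ)/def2-SVP in the gas phase that comes to -1.3 kcal/mol.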